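`C[C:1](=O)[N:3](C)/[CH:9]=[N:8]/c1cccnc1`

An acetyl group and a methyl group sit on N3, a pyridine ring sits on N8, and C9, bearing one hydrogen, links the two nitrogens: `C[C:1](=O)[N:3](C)/[CH:9]=[N:8]/c1cccnc1>>C[C:1](=O)[N:8](c1cccnc1)/[CH:9]=[N:3]/C`. The step drawn here, read from left to right, is a 1,3-shift of an acyl group between the two nitrogens of an amidine. C1 is the carbonyl carbon of the acetyl group, bonded to N3, to its oxygen and to its methyl group. In the reactant C9 is drawn with a single bond to N3 and a double bond to N8, and the pyridine ring is attached to N8 through the ring carbon next but one to the ring nitrogen. C1-N3 breaks and C1-N8 forms. N3-C9 rises to a double bond, and C9-N8 drops to a single bond. In the product N8 carries the acetyl group beside its ring and has a single bond to C9, while N3 bears the methyl group and the new double bond to C9. Both barriers are electronic energies in the gas phase, counted from the reactant at its lowest located minimum, on geometries from B3LYP-D3(BJ)/def2-SVP. This step's barrier is 39.3 kcal/mol at B3LYP-D3(BJ)/def2-SVP and 39.4 kcal/mol at B3LYP-D3(BJ)/def2-TZVP: it moves by +0.1 kcal/mol. That move has a median of +0.2 kcal/mol in its class (76 steps computed alike) and runs from -0.5 kcal/mol to +1.0 kcal/mol in eight of ten: this step lies inside that span. A small median move, +0.2 kcal/mol: the allowance is what to mind; for a next step computed alike expect the barrier at B3LYP-D3(BJ)/def2-TZVP within 0.8 kcal/mol of its barrier at B3LYP-D3(BJ)/def2-SVP plus the class's median: eight of ten or more of the counted steps lay inside. 0.1 kcal/mol is this step's miss with nothing added, 0.1 kcal/mol its miss with the median added (39.3 kcal/mol gives 39.5 kcal/mol, against 39.4 kcal/mol at B3LYP-D3(BJ)/def2-TZVP); the second is within the allowance. This step is one of the 76 steps counted.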